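`[H]/N=[CH:1]/[CH3:3].O=C[CH:9]=[CH2:7]`

Two new bonds have to form, H1-C9 and H3-C7, and two have to break, C1-H1 and C3-H3. In the imine `[H]/N=[CH:1]/[CH3:3]`, H1 is bound to C1, the carbon that carries nitrogen, and H3 is bound to the methyl carbon C3. Both hydrogens go over to `[CH2:7]=[CH:9]C=O`: H1 to C9, the carbon next to the carbonyl group, and H3 to the terminal carbon C7. C3-C1 rises to a double bond. C9-C7 drops to a single bond. The products are `C=C=N` and `CCC=O`.

Where do the reacting atoms meet? At the saddle point, C1, H1, C9, C7, H3 and C3 form a ring of six atoms. That saddle point and the minima on both sides were optimised at B3LYP-D3(BJ)/def2-SVP, and each further level named below is a single-point evaluation on those structures.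

How high is the saddle point, and how do the two sides of the reaction compare? Barriers are counted from the separated molecules; unless something else is named they are given in electronic energy, in the gas phase, at B3LYP-D3(BJ)/def2-SVP. The calculation gives a barrier in electronic energy above the separated molecules at B3LYP-D3(BJ)/def2-SVP in the gas phase that comes to 50.2 kcal/mol. The step comes with a reaction energy of 3.8 kcal/mol in electronic energy between the separate, relaxed molecules of the two sides at B3LYP-D3(BJ)/def2-SVP in the gas phase.

For each further level, three questions stay open: what is the barrier, what is the reaction energy, and what is the shift against the level of the geometry?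

What does B3LYP/def2-SVP give, and what part does the dispersion term play? Next comes a barrier in electronic energy above the separated molecules at B3LYP/def2-SVP//B3LYP-D3(BJ)/def2-SVP in the gas phase that comes to 54.9 kcal/mol. Beside it stands a reaction energy of 3.8 kcal/mol in electronic energy between the separate, relaxed molecules of the two sides at B3LYP/def2-SVP//B3LYP-D3(BJ)/def2-SVP in the gas phase. At B3LYP-D3(BJ)/def2-SVP, in electronic energy, the D3(BJ) dispersion term lowers the barrier, counted from the separated molecules, by 4.7 kcal/mol.

What about M06-2X/def2-TZVP, which brings another functional and another basis set? Evaluation on the optimised structures yields a barrier in electronic energy above the separated molecules at M06-2X/def2-TZVP//B3LYP-D3(BJ)/def2-SVP in the gas phase that comes to 59.6 kcal/mol. For the two sides of the reaction, the calculation has a reaction energy of 2.9 kcal/mol in electronic energy between the separate, relaxed molecules of the two sides at M06-2X/def2-TZVP//B3LYP-D3(BJ)/def2-SVP in the gas phase. As for the shift, in electronic energy in the gas phase, the change from B3LYP-D3(BJ)/def2-SVP to M06-2X/def2-TZVP//B3LYP-D3(BJ)/def2-SVP raises the barrier, counted from the separated molecules, by 9.5 kcal/mol.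

What does ωB97M-V/def2-TZVP, the one level that remains, give for the same questions? Here the computed value is a barrier in electronic energy above the separated molecules at ωB97M-V/def2-TZVP//B3LYP-D3(BJ)/def2-SVP in the gas phase that comes to 60.7 kcal/mol. The two sides of the reaction are separated by a reaction energy of 3.8 kcal/mol in electronic energy between the separate, relaxed molecules of the two sides at ωB97M-V/def2-TZVP//B3LYP-D3(BJ)/def2-SVP in the gas phase. Finally, in electronic energy in the gas phase, the change from B3LYP-D3(BJ)/def2-SVP to ωB97M-V/def2-TZVP//B3LYP-D3(BJ)/def2-SVP raises the barrier, counted from the separated molecules, by 10.5 kcal/mol.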